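We begin with the drawing: `C(N(c1c(Cl)cc(c[c:7]1)/C=N/OC(C)C)C(=O)NC(c1c(cccc1F)F)=O)[CH:9]=[CH2:1]>>c1cc(c(C(=O)NC(=O)N2C[C@H:9]([c:7]3cc(cc(Cl)c32)/C=N/OC(C)C)[CH2:1])c(c1)F)F`. C7 is the ring carbon that bears the radical, and its ring neighbour carries the nitrogen. That nitrogen-bearing carbon has a chlorine on its other side. The nitrogen holds an allyl group, with C9 as the internal alkene carbon and C1 as the terminal one, and a carbonyl chain that runs to a difluorobenzoyl group.

As drawn, the step is a closure of a five-membered ring by an aryl radical on an allyl group. One bond forms, C9-C7, and C1-C9 becomes a single bond, which leaves the radical on C1.

The forecaster reasoned that an aryl radical should be very reactive and unstabilised. It argued that trading a weak alkene pi bond for a strong carbon-carbon sigma bond should give an early transition state. The forecaster thought the chlorine and the acyl group should twist the nitrogen substituents and hold the allyl arm close to C7. Some rotation about the bonds at nitrogen should still be needed, and the closing ring should add a cost. The forecaster judged the barrier from these gains and costs. The forecaster expected the forming C9-C7 bond to stay beyond a normal single bond at the transition state.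

Now the saddle point. The computation yields C9-C7 at 2.28 Å at the transition state, beside C1-C9 measuring 1.35 Å in the transition state. For comparison we note C1-C9 measuring 1.32 Å in the path's first minimum. Alongside these we write C1-C9 measuring 1.48 Å at the path's end and C9-C7 measuring 1.52 Å at the path's product end. On the forming bond, the blind guess of 2.31 Å for C9-C7 at the transition state lay 0.03 Å too long.

We turn to the energy. The zero is the minimum at the start of the path, in gas-phase electronic energy. Both geometries and energies were produced by a neural network potential named OrbMol v2. The climb comes out as a barrier of 3.3 kcal/mol. The blind guess of 5.5 kcal/mol for the barrier was 2.2 kcal/mol too high. For the step as a whole we write down a reaction energy that comes to -32.3 kcal/mol between the minima at either end. The barrier comes from one starting conformer. The potential approximates ωB97M-V in def2-TZVPD.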